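The two paths treated in this case start from one and the same open-chain molecule, `C[C:2](=[C:8]=N)/[CH:9]=[CH:6]\O`, and differ only in the geometry of the imine that remains once the ring is closed. Path 1 leads to `[H]/N=[C:8]1\[C:2](C)=[CH:9][CH:6]1O`, path 2 to `[H]/N=[C:8]1/[C:2](C)=[CH:9][CH:6]1O`. The two products have the same connectivity. They are set apart by the side of the exocyclic carbon-nitrogen double bond on which the hydrogen of the nitrogen atom is drawn.

The bond changes can be read off the drawn structures, and they are common to both paths. C8 is the central carbon of the cumulated unit, joined by double bonds to C2 and to the nitrogen atom. C2 bears the methyl group and is linked through C9 to C6, the carbon that carries the hydroxyl group. C6-C8 forms, and a four-membered carbocycle results. C2-C8 drops to a single bond. C2-C9 rises to a double bond. C6-C9 drops to a single bond. The carbon-nitrogen double bond at C8 stays, now outside the ring, and the hydroxyl group ends on a saturated ring carbon. In each path the reacting atoms form a ring of four atoms at the transition state.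

With identical bond changes, the fork leaves a short list of questions. How far apart are C6 and C8 at each saddle point? Where along its path does each saddle point lie? How high is each barrier from the common starting minimum, and what separates the two product minima in energy?

The geometry comes first. The optimised saddle points differ in the length of the closing bond: C6-C8 at the transition state of path 1, 2.12 Å, is shorter than that bond at the transition state of path 2, 2.17 Å. On the position along the path, the transition state is central in both paths.

The energies need a convention: the level is ωB97M-V/def2-TZVP//B3LYP-D3(BJ)/def2-SVP in the gas phase and the energies are given in electronic energy, unless something else is named; a barrier is counted from the minimum at the reactant end of the path. Between the two ends of each path, the reaction energy in electronic energy between the minima at the two ends of the path at ωB97M-V/def2-TZVP//B3LYP-D3(BJ)/def2-SVP in the gas phase on path 1, -2.6 kcal/mol, and that on path 2, -1.9 kcal/mol, are about the same. The products thus differ by the imine geometry alone, and the comparison above is all that the calculation says on their relative energies.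

The barriers are the quantity on which the two paths are compared. According to the calculation, going from path 1 to path 2 lowers the barrier in electronic energy above the minimum at the reactant end of the path at ωB97M-V/def2-TZVP//B3LYP-D3(BJ)/def2-SVP in the gas phase by 1.7 kcal/mol, from 44.1 kcal/mol to 42.4 kcal/mol. The geometry's own level offers a second reading of the same two saddle points. There path 1 has a 44.1 kcal/mol barrier in electronic energy above the minimum at the reactant end of the path at B3LYP-D3(BJ)/def2-SVP in the gas phase on path 1. Path 2 shows a 41.7 kcal/mol barrier in electronic energy above the minimum at the reactant end of the path at B3LYP-D3(BJ)/def2-SVP in the gas phase on path 2. How far the gap depends on the level can be read from these values side by side. What is established here concerns two computed saddle points and nothing beyond them, and within that frame path 2 is favoured over path 1, of the paths computed.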